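`[N-:9]=[N+:5]=[O:1].CC(=O)O[CH:2]=[C:6](C)C`

Which bonds have to be made and broken among O1, N5, N9, C2 and C6? The step as drawn is `[N-:9]=[N+:5]=[O:1].CC(=O)O[CH:2]=[C:6](C)C>>CC(=O)O[C@@H:2]1[N:9]=[N:5][O:1][C:6]1(C)C`. As drawn, from left to right, this step is a 1,3-dipolar cycloaddition of nitrous oxide to an alkene. O1-C6 forms and N9-C2 forms, and these are the two new bonds. O1-N5 drops to a single bond, and C6-C2 drops to a single bond. No bond is drawn as broken outright.

What sits at these atoms in the two molecules? Nitrous oxide is a chain of three atoms with O1 at one end, N9 at the other and N5 in the middle. N9 carries the negative formal charge and N5 the positive one. In the alkene, C2 bears one hydrogen and the oxygen of an acetate ester, and C6 bears two methyl groups.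

What does the product look like? It is a five-membered ring, running C2, N9, N5, O1, C6 and back to C2. It is drawn with no formal charges and with a stereocentre at C2.

What lies between the two ends of the path? At the saddle point the reacting atoms form a ring of five atoms.

A barrier is counted from the separated molecules; the geometries are those optimised in the gas phase, and a solvent model enters by single-point energies on them; all barriers rest on electronic energies from B3LYP-D3(BJ)/def2-SVP. This step's barrier stands at 24.5 kcal/mol in a conductor-like polarizable continuum model of acetonitrile and at 22.8 kcal/mol in the SMD (solvation model based on density) continuum model of acetonitrile: a change of -1.7 kcal/mol. Across the 284 steps counted in this class, the same change of model shifts the barrier by -1.5 kcal/mol in the median, and by -1.9 kcal/mol to -1.2 kcal/mol in eight of ten; this step is one of the counted; it lies within that span. Turning to a further step of this class, the class's rule gives that step's barrier in the SMD model of acetonitrile as the one in the conductor-like model of acetonitrile less 1.5 kcal/mol, the margin being 0.4 kcal/mol, the span's greatest distance from the median; such a margin leaves each model's own error aside. Taking this step as the case, 24.5 kcal/mol less 1.5 kcal/mol is 23.0 kcal/mol, while the SMD model of acetonitrile gives 22.8 kcal/mol; the two lie 0.2 kcal/mol apart, inside the margin; the barrier in the conductor-like model of acetonitrile, left as it is, lies 1.7 kcal/mol from the value computed in the SMD model of acetonitrile.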